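Look at the two reactants you have in front of you, the fluoro member `CC[C:9](=[O:3])/[C:2](F)=[C:4](/C)[O:6][Si:1](C)(C)C` and the chloro member `CC[C:9](=[O:3])/[C:2](Cl)=[C:4](/C)[O:6][Si:1](C)(C)C`. A trimethylsilyl group sits on O6, and O6 is bonded to C4, which also carries a methyl group. C9 carries an ethyl group and the carbonyl oxygen O3. Between C4 and C9 stands C2, and there the two members differ: it bears fluorine in one and chlorine in the other.

Which bonds change? O3-Si1 forms and O6-Si1 breaks, so the silicon passes from one oxygen to the other. Along the chain, C9-C2 rises to a double bond and C2-C4 drops to a single bond, while C4-O6 rises to a double bond and O3-C9 drops to a single bond. The halogen therefore sits on an atom of the reacting chain, and it forms and breaks no bond itself.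

What should a halogen on C2 do? The forecaster pictured silicon bridging O3 and O6, with negative charge on the organic fragment between them. It reasoned that this charge would rest mainly on the two oxygens. The forecaster expected fluorine to stabilize that charge through a stronger inductive pull than chlorine. It concluded that the fluoro member would have the lower barrier. The forecaster reasoned that the halogen's distance from the reacting oxygens would keep the gap narrow.

The level is ωB97M-V/def2-TZVP//B3LYP-D3(BJ)/def2-SVP in the gas phase and the energies are given in electronic energy, unless something else is named; a barrier is counted from the reactant at its lowest located minimum. On the order of the two members, the blind forecast that the fluoro member would have the lower barrier does not hold: the barrier in electronic energy above the reactant at its lowest located minimum at ωB97M-V/def2-TZVP//B3LYP-D3(BJ)/def2-SVP in the gas phase for the chloro member, 9.9 kcal/mol, is lower than that for the fluoro member, 13.0 kcal/mol. The blind forecast of 1.5 kcal/mol for the gap by which the fluoro member would lie below the other, both barriers taken in electronic energy above the reactant at its lowest located minimum at ωB97M-V/def2-TZVP//B3LYP-D3(BJ)/def2-SVP in the gas phase, came out 4.6 kcal/mol too large. Set the pair side by side: the barrier in electronic energy above the reactant at its lowest located minimum at ωB97M-V/def2-TZVP//B3LYP-D3(BJ)/def2-SVP in the gas phase of the fluoro member lies 3.1 kcal/mol above that of the chloro member.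

Now to the saddle points. Bond orders are Wiberg bond orders in the IAO basis, at B3LYP-D3(BJ)/def2-SVP. Where does the silicon stand between its two oxygens? O3-Si1 at the transition state of the chloro member, 1.95 Å, and O6-Si1, 1.94 Å, are about the same. Beside it, O3-Si1 at the transition state of the fluoro member, 1.96 Å, and O6-Si1, 1.95 Å, are about the same. Taking the two members together, the transition state is central in both members, and the two members are about the same in the O3-Si1 distance, the O6-Si1 distance, the share of its change in bond order that O3-Si1 has made and the share of its change in bond order that O6-Si1 has made, all at the transition state.

Where does the step end? The reaction energy in electronic energy between the separate, relaxed molecules of the two sides at ωB97M-V/def2-TZVP//B3LYP-D3(BJ)/def2-SVP in the gas phase for the chloro member, -0.3 kcal/mol, and that for the fluoro member, 0.3 kcal/mol, are about the same.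

And what do you see with the energies from the level of the geometries? The barrier in electronic energy above the reactant at its lowest located minimum at B3LYP-D3(BJ)/def2-SVP in the gas phase for the fluoro member, 12.5 kcal/mol, is higher than that for the chloro member, 9.8 kcal/mol.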